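`Cl[C:3]#[N+:7][O-:9].CC/[CH:8]=[CH:1]\C>>CC[C@@H:8]1[C:3](Cl)=[N:7][O:9][C@@H:1]1C`

`Cl[C:3]#[N+:7][O-:9].C/[CH:1]=[CH:8]\CO>>C[C@@H:1]1[O:9][N:7]=[C:3](Cl)[C@@H:8]1CO`

One class holds both reactions shown: taken from left to right as drawn, either one is a 1,3-dipolar cycloaddition of a nitrile oxide to an alkene.

The single change between the two structures is the group on C8: an ethyl group in the ethyl member, a hydroxymethyl group in the hydroxymethyl member. On the left-hand side of each stand two molecules: the nitrile oxide, with chlorine on C3 and the chain C3, N7, O9, and an alkene whose double bond joins C8 to C1, with a methyl group on C1. On the right-hand side stands one molecule, a five-membered ring of C3, N7, O9, C1 and C8. Its new bonds are C3-C8 and O9-C1. C8-C1 drops to a single bond, and C3-N7, triple on the left-hand side, is double on the right-hand side. The changed group sits directly on C8, an atom whose bonds change: on an alkene carbon on the left-hand side, on a ring carbon bonded to C3 and C1 on the right-hand side. In the hydroxymethyl member its oxygen stands one carbon away from C8.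

Either member's reaction energy is a difference between the separate, relaxed molecules of the two sides: right-hand side less left-hand side; the level B3LYP-D3(BJ)/def2-SVP and electronic energy are common to the four reaction energies; in the solvent model no structure is relaxed again: reactants and products stand as optimised in the gas phase; lower means more negative or less positive, and a lower member is named only where the two differ by more than 1.0 kcal/mol. In the gas phase, -55.6 kcal/mol is computed as the reaction energy of the ethyl member, -57.7 kcal/mol as that of the hydroxymethyl member: a difference of 2.1 kcal/mol, and the hydroxymethyl member lies lower. The ethyl member's reaction energy in a conductor-like polarizable continuum model of toluene amounts to -56.3 kcal/mol, the hydroxymethyl member's to -58.2 kcal/mol; the two differ by 1.9 kcal/mol, with the hydroxymethyl member the lower. Subtracting the ethyl member's reaction energy from the hydroxymethyl member's gives the energy of a formal exchange: the hydroxymethyl member's reaction forwards, the ethyl member's backwards. The shifts from the gas phase to the conductor-like model of toluene are -0.7 kcal/mol (the ethyl member) and -0.5 kcal/mol (the hydroxymethyl member); the difference reads -2.1 kcal/mol in the gas phase and -1.9 kcal/mol in the conductor-like model of toluene and so changes by 0.2 kcal/mol. For 865 pairs from 961 reactions of the class, this change of medium shifts a reaction energy by 0.4 kcal/mol and the difference within a pair by 0.3 kcal/mol, median sizes; in eight pairs out of ten the difference changes by at most 0.7 kcal/mol; 624 pairs can be ranked in the gas phase, and in the conductor-like model of toluene the ranking is unchanged in 589, reversed in none and lost, as too close, in 35; this pair was itself counted. Looking ahead to the next pair of this class, estimate the difference in the conductor-like model of toluene by the one in the gas phase; eight times out of ten the two lie within 0.7 kcal/mol; the ranking is kept in 589 of 624 ranked pairs; the 0.3 kcal/mol of a difference compares with 0.4 kcal/mol for a reaction energy on its own: larger, though not double; whether the continuum model is right in itself, these counts do not say. This pair's own difference changes by 0.2 kcal/mol between the two settings, within the rule's 0.7 kcal/mol; the ranking is the same both times: the hydroxymethyl member lies lower in the gas phase and in the conductor-like model of toluene.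

How often such an estimate holds was counted on some computed cases of the class; for further cases it may hold less often.

For steps of this kind the more reliable ωB97M-V/def2-TZVP puts the gas-phase reaction energy about 7 kcal/mol lower than B3LYP-D3(BJ)/def2-SVP does.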